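Notes to self on the methyl-shuffle step. What the forecaster could see: the drawn structures, the list of bonds that change, the level and the medium. What it could not see: any length, any energy, any bond order from the calculation.

The structures come before anything else. The reaction is `C[NH:7][CH3:6].C/[N:8]=[NH+:1]/[O-:9]>>C[N:8]([NH:7]C)[NH:1][O:9][CH3:6]`, and partner A is `C/[N:8]=[NH+:1]/[O-:9]`, which bears N1, N8 and O9, and partner B is `C[NH:7][CH3:6]`, which bears C6 and N7. Reading the drawing: N7 of the amine carries a hydrogen and two methyl groups, one of which is C6. In the other molecule N8 is double-bonded to N1, N1 carries a hydrogen and a formal positive charge, and O9 carries the formal negative charge. Going to the product `C[NH:7][N:8](C)[NH:1][O:9][CH3:6]`, N8-N7 forms, C6-O9 forms, and C6-N7 breaks. So the methyl carbon leaves the amine nitrogen and ends up on oxygen, while that nitrogen attaches itself to N8. The reacting atoms N7, N8, N1, O9 and C6 make a ring of five atoms at the transition state.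

Now the forecast, kept short. The forecaster reasoned that the methyl carbon would have to pass between the leaving nitrogen and the incoming oxygen inside this small ring. It argued that a collinear line-up of nucleophile, carbon and leaving group could not be reached there, so the angle at carbon would be forced to bend and the energy should go up. The forecaster also thought that the amine nitrogen would give up its methyl and bond to N8 in one motion, so that the gain from the new nitrogen-nitrogen bond would not arrive before the cost of stretching the carbon-nitrogen bond. It judged that the product would not be strongly stabilised, so the step should have no strong drive. From all that it expected a high barrier. For the geometry it expected the breaking carbon-nitrogen bond to be clearly stretched and the new nitrogen-nitrogen bond to be only partly made. With making and breaking pictured as equally advanced, the forecaster concluded that the saddle point should be central.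

On to the computed geometry, bond by bond. The optimised saddle point has N8-N7 measuring 1.40 Å at the transition state, to be set beside N8-N7 measuring 1.41 Å at the product end of the path. The blind forecast of 1.85 Å for N8-N7 at the transition state was 0.45 Å too long. The breaking bond starts with C6-N7 measuring 1.46 Å at the reactant end of the path, and at the saddle point I find C6-N7 measuring 1.93 Å at the transition state. For this second distance, the forecast of 2.05 Å for C6-N7 was 0.12 Å too long, which counts as a hit. The remaining contact of the ring is C6-O9 measuring 2.21 Å.

How far has each bond come? A convention to note before that: charges are IAO charges and bond orders are Wiberg bond orders in the IAO basis, at B3LYP-D3(BJ)/def2-SVP. In these terms N8-N7 has made 100% of its change in bond order at the transition state, whereas C6-N7 has made 48% of its change in bond order and C6-O9 has made 35% of its change in bond order. The forecaster's picture of making and breaking as equally advanced does not hold: the making of N8-N7 runs well ahead of the breaking of C6-N7. On average the three forming and breaking bonds stand at 61% of their change in bond order. The motion at the top is characterised by a single imaginary frequency of 450i cm-1, and within that mode C6-N7 makes up 85% of the stretching of the three forming and breaking bonds in the imaginary mode. Charge moves between the molecules as well: partner B has given up 0.47 e of charge at the transition state. On where the saddle point lies along the path, the blind forecast that the transition state would be central does not hold: the saddle point is late.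

Finally the energies. Convention for these notes: barriers are counted from the complex of the two partners; unless something else is named they are given in electronic energy, in the gas phase, at ωB97M-V/def2-TZVP//B3LYP-D3(BJ)/def2-SVP. The two ends of the path are separated by a reaction energy in electronic energy between the minima at the two ends of the path at ωB97M-V/def2-TZVP//B3LYP-D3(BJ)/def2-SVP in the gas phase that comes to 19.7 kcal/mol. With the geometry-level functional the calculation gives a barrier of 96.3 kcal/mol in electronic energy above the complex of the two partners at B3LYP-D3(BJ)/def2-SVP in the gas phase. A second functional yields a barrier of 94.3 kcal/mol in electronic energy above the complex of the two partners at M06-2X/def2-TZVP//B3LYP-D3(BJ)/def2-SVP in the gas phase. The reference value for these notes is a barrier of 94.0 kcal/mol in electronic energy above the complex of the two partners at ωB97M-V/def2-TZVP//B3LYP-D3(BJ)/def2-SVP in the gas phase. Against that number, the blind forecast of 48.0 kcal/mol for the barrier in electronic energy above the complex of the two partners at ωB97M-V/def2-TZVP//B3LYP-D3(BJ)/def2-SVP in the gas phase was 46.0 kcal/mol too low.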